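`C1CC1[N+:3](=[CH2:7])[O-:5].CN(C)C(=O)C[C:6]#[CH:8]`

Two new bonds, C7-C8 and O5-C6, have to be made in `C1CC1[N+:3](=[CH2:7])[O-:5].CN(C)C(=O)C[C:6]#[CH:8]>>CN(C)C(=O)C[C:6]1=[CH:8][CH2:7][N:3](C2CC2)[O:5]1`, and nothing drawn has to be broken outright. C7 is the methylene carbon on N3, which also carries the cyclopropyl group and the oxygen O5. C8 is the terminal carbon of the alkyne, and its neighbour C6 bears the methylene link to the dimethylamide group. In the reactant, N3 has a formal positive charge and O5 a formal negative charge; the product shows neither. C7-N3 drops to a single bond, and C8-C6, drawn as a triple bond, drops to a double bond. The product thus holds a five-membered ring of O5, N3, C7, C8 and C6, with the side chain on C6 and the cyclopropyl group on N3.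

As drawn, from left to right, this step is a 1,3-dipolar cycloaddition of a nitrone to an alkyne.

The saddle point and the minima on both sides were optimised at B3LYP-D3(BJ)/def2-SVP, and each further level is a single point on those geometries. At the saddle point the reacting atoms form a ring of five atoms. How high is the barrier to reach it, and how far does that number differ from level to level?

Unless something else is named, an energy here is an electronic energy at B3LYP-D3(BJ)/def2-SVP in the gas phase and a barrier is counted from the separated molecules. For the geometry's own level, the calculation gives a barrier that comes to 5.2 kcal/mol in electronic energy above the separated molecules at B3LYP-D3(BJ)/def2-SVP in the gas phase. The next level keeps the name of the same functional and carries another basis set. Its single point yields a barrier that comes to 11.1 kcal/mol in electronic energy above the separated molecules at B3LYP-D3(BJ)/def2-TZVP//B3LYP-D3(BJ)/def2-SVP in the gas phase. The last level of the series changes functional and basis set alike. For this saddle point it yields a barrier that comes to 11.7 kcal/mol in electronic energy above the separated molecules at ωB97X-D/6-311+G(d,p)//B3LYP-D3(BJ)/def2-SVP in the gas phase.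

What of the two ends of the step? The optimised minima have a -52.3 kcal/mol reaction energy in electronic energy between the separate, relaxed molecules of the two sides at B3LYP-D3(BJ)/def2-SVP in the gas phase. The first single point assigns them a -45.0 kcal/mol reaction energy in electronic energy between the separate, relaxed molecules of the two sides at B3LYP-D3(BJ)/def2-TZVP//B3LYP-D3(BJ)/def2-SVP in the gas phase. The second assigns them a -51.3 kcal/mol reaction energy in electronic energy between the separate, relaxed molecules of the two sides at ωB97X-D/6-311+G(d,p)//B3LYP-D3(BJ)/def2-SVP in the gas phase.

Now the barriers once more, each set against the geometry's own level, in the same order of levels. From B3LYP-D3(BJ)/def2-SVP to B3LYP-D3(BJ)/def2-TZVP//B3LYP-D3(BJ)/def2-SVP the barrier, counted from the separated molecules, rises by 5.9 kcal/mol; both barriers are in electronic energy in the gas phase. The last level of the series comes next. From B3LYP-D3(BJ)/def2-SVP to ωB97X-D/6-311+G(d,p)//B3LYP-D3(BJ)/def2-SVP the barrier, counted from the separated molecules, rises by 6.5 kcal/mol; both barriers are in electronic energy in the gas phase.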